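Let us draw the step on the board and think it through the way the forecaster did: `COC(OC)c1cc[c:1]([N+:7]#[C-:6])cc1>>COC(OC)c1cc[c:1]([C:6]#[N:7])cc1`. As drawn, from left to right, this step is a rearrangement of an isocyanide to a nitrile.

The forecaster's first thought would be that C1 should migrate from N7 to C6. The forecaster pictured C1 bridging the link between N7 and C6 at the top of the climb. We can read a few things straight off the drawing. C1 is a ring carbon bonded to N7, N7 carries a formal positive charge, and its terminal neighbour C6 carries a formal negative charge. The dimethoxymethyl group stands para to C1 on the ring. C1-C6 forms and C1-N7 breaks in the same step.

The forecaster judged that the dimethoxymethyl group should perturb the barrier only marginally, since it expected no direct conjugation with the ring. It reasoned that the ring could spread a partial positive charge on the migrating carbon, and that this should ease the climb somewhat. It also reasoned that the strong bond between C1 and N7 would have to be largely broken on the way up, and it judged the barrier from that thought. For the geometry, the forecaster expected both partial bonds at C1 to be long. The forecaster thought the arrangement would be nearly symmetric. It expected the reaction to release energy, and it judged the geometry to be roughly halfway along. The forecaster concluded that the transition state should be central.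

Now we turn to the calculation. The path has a single stage, and its crest carries a single imaginary frequency of 394i cm-1. We take the lengths one bond at a time, and we begin with the new bond. The optimised structures have C1-C6 at 1.44 Å at the product end of the path and C1-C6 at 1.64 Å at the transition state. The forecast of 1.85 Å for C1-C6 was 0.21 Å too long.

Now the breaking bond. Here the computed path goes from C1-N7 at 1.38 Å at the reactant end of the path to C1-N7 at 1.79 Å at the transition state. The forecast of 1.80 Å for C1-N7 was 0.01 Å too long, which counts as a hit.

With the geometry on the board, the question turns to the energy of the climb. Energies are given in electronic energy at ωB97M-V/def2-TZVP//B3LYP-D3(BJ)/def2-SVP in the gas phase, unless something else is named, and a barrier is counted from the reactant at its lowest located minimum. Across the whole step we have a reaction energy of -19.8 kcal/mol in electronic energy between the separate, relaxed molecules of the two sides at ωB97M-V/def2-TZVP//B3LYP-D3(BJ)/def2-SVP in the gas phase. For the crest itself, the calculation arrives at a barrier in electronic energy above the reactant at its lowest located minimum at ωB97M-V/def2-TZVP//B3LYP-D3(BJ)/def2-SVP in the gas phase that comes to 37.2 kcal/mol. The blind forecast of 37.5 kcal/mol for the barrier in electronic energy above the reactant at its lowest located minimum at ωB97M-V/def2-TZVP//B3LYP-D3(BJ)/def2-SVP in the gas phase was 0.3 kcal/mol too high, which counts as a hit.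

We still want to see the bonding and the charges at the crest, so we fix our terms. By bond order is meant the Wiberg bond order in the IAO basis, by charge the IAO charge, at B3LYP-D3(BJ)/def2-SVP. The computed structure has C1-C6 with a bond order of 0.69 at the transition state and C1-N7 with a bond order of 0.44. The ring carbon carries a charge of 0.09 e on C1 at the reactant end of the path and a charge of 0.09 e on C1 at the transition state. The nitrogen has a charge of -0.10 e on N7 at the reactant end of the path and a charge of -0.17 e on N7 at the transition state. The terminal carbon shows a charge of -0.08 e on C6 at the reactant end of the path and a charge of -0.07 e on C6 at the transition state.

Next we ask how far each bond has travelled. C1-C6 has covered 62% of the way to its product bond order, and C1-N7 has covered 59% of the way to its product bond order. On average the two forming and breaking bonds stand at 61% of their change in bond order, with a synchronicity of 0.98 at the transition state. Over the crest itself, C1-C6 makes up 19% of the stretching of the two forming and breaking bonds in the imaginary mode, while C1-N7 makes up 81% of the stretching of the two forming and breaking bonds in the imaginary mode.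

Where along the path does the crest stand? The blind forecast that the transition state would be central does not hold: the transition state is late.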